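Five atoms make up the ring in which the bonds change, and the drawn reaction names them: `C=C/[CH:5]=[N+:8](/C)[O-:2].CCS(=O)(=O)[C:7]#[N:9]>>C=C[C@H:5]1[N:8](C)[O:2][C:7](S(=O)(=O)CC)=[N:9]1`. What does the left side hold? C5 is doubly bonded to N8, which bears a positive formal charge, a methyl group and O2, with its negative formal charge; C5 also carries a vinyl group. In the second molecule, C7 is triply bonded to N9 and carries the ethylsulfonyl group. What has to change to reach the right side? C5-N9 forms, and O2-C7 forms. C5-N8 drops to a single bond, N9-C7 drops to a double bond, and both formal charges are gone from the ring.

The step drawn here, read from left to right, is a 1,3-dipolar cycloaddition of a nitrone to a nitrile.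

A barrier is a difference between two energies, so what exactly is being compared? Which kind of energy is meant, counted from which starting point, and at which level of theory? And if the geometries stay as they are and only the level changes, what happens to the number? A figure quoted alone answers none of these questions.

Barriers are counted from the separated molecules; unless something else is named they are given in electronic energy, in the gas phase, at ωB97M-V/def2-TZVP//B3LYP-D3(BJ)/def2-SVP. For this step, the calculation finds a barrier in electronic energy above the separated molecules at ωB97M-V/def2-TZVP//B3LYP-D3(BJ)/def2-SVP in the gas phase that comes to 6.7 kcal/mol.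

Is that figure tied to the level that produced it? The saddle point can be held still while the level is exchanged. Keeping the structures of the saddle point and of the minima on both sides as B3LYP-D3(BJ)/def2-SVP gave them, the barrier in electronic energy above the separated molecules in the gas phase is 3.1 kcal/mol at B3LYP-D3(BJ)/def2-SVP, 2.1 kcal/mol at M06-2X/6-31G(d), 8.2 kcal/mol at M06-2X/def2-TZVP, 11.0 kcal/mol at ωB97X-D/def2-TZVP and 6.7 kcal/mol at ωB97M-V/def2-TZVP.

Five numbers for one saddle point leave a further thing to ask: how far does a given level stand from the one that produced the geometries? Take the levels in turn. Going from B3LYP-D3(BJ)/def2-SVP to M06-2X/6-31G(d)//B3LYP-D3(BJ)/def2-SVP, in electronic energy in the gas phase, moves the barrier, counted from the separated molecules, by 1.0 kcal/mol, which counts as about the same. Next, going from B3LYP-D3(BJ)/def2-SVP to M06-2X/def2-TZVP//B3LYP-D3(BJ)/def2-SVP, in electronic energy in the gas phase, raises the barrier, counted from the separated molecules, by 5.1 kcal/mol. Then, going from B3LYP-D3(BJ)/def2-SVP to ωB97X-D/def2-TZVP//B3LYP-D3(BJ)/def2-SVP, in electronic energy in the gas phase, raises the barrier, counted from the separated molecules, by 7.9 kcal/mol.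

Where does the step lead once the saddle point is passed? The question of level applies there too, and two levels are at hand.

The path shows a reaction energy in electronic energy between the minima at the two ends of the path at B3LYP-D3(BJ)/def2-SVP in the gas phase that comes to -9.1 kcal/mol. The step has a reaction energy in electronic energy between the minima at the two ends of the path at ωB97M-V/def2-TZVP//B3LYP-D3(BJ)/def2-SVP in the gas phase that comes to -15.7 kcal/mol.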